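The 3-nitrophenyl member: `C[SiH:1](C)[CH2:5]/[CH:2]=[CH:4]/c1cccc([N+](=O)[O-])c1>>C[SiH:1](C)[C@H:4](c1cccc([N+](=O)[O-])c1)[CH:2]=[CH2:5]`. The phenoxy member: `C[SiH:1](C)[CH2:5]/[CH:2]=[CH:4]/Oc1ccccc1>>C[SiH:1](C)[C@H:4](Oc1ccccc1)[CH:2]=[CH2:5]`.

Read from left to right, both reactions drawn here are of one class: each is a 1,3-silyl shift of an allylsilane.

Same in both, and worth pinning down straight away: a silicon, Si1, carrying two methyl groups and one hydrogen, is bonded to the methylene end C5 of a three-carbon chain running C5, C2, C4, with the double bond between C2 and C4. The silicon changes ends of that chain. Si1-C4 forms and Si1-C5 breaks. Within the chain, C2-C4 drops to a single bond and C5-C2 rises to a double bond.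

The one group that differs sits on C4, an atom that gains a bond in this reaction. In the 3-nitrophenyl member, a ring carbon of a benzene ring is bonded directly to C4, and the nitro group stands on that ring, meta to the attachment point. In the phenoxy member, C4 carries an oxygen, and that oxygen carries an unsubstituted phenyl ring. Each product is an isomer of its starting molecule: C4 now bears a hydrogen, the silicon, the varied group and a vinyl unit made of C2 and C5, with C5 as the terminal methylene. C4 is a stereocentre in both products.

Both kinds of energy rest on the geometries computed at B3LYP-D3(BJ)/def2-SVP, and the harmonic frequencies are computed there too; the two barriers have one kind of zero: the reactant at its lowest located minimum; the level and the medium stay the same throughout: B3LYP-D3(BJ)/def2-SVP, in the gas phase; no lower barrier is named where the two lie within 1.0 kcal/mol; the zero-point-corrected energy is the electronic energy plus the zero-point energy of the harmonic vibrations.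

The barriers in electronic energy are 46.9 kcal/mol for the 3-nitrophenyl member and 53.1 kcal/mol for the phenoxy member: the two lie 6.2 kcal/mol apart, and the 3-nitrophenyl member has the lower barrier.

In the zero-point-corrected energy one finds a barrier of 45.9 kcal/mol for the 3-nitrophenyl member and of 51.9 kcal/mol for the phenoxy member; between the two lies a gap of 6.0 kcal/mol, the 3-nitrophenyl member being the lower.

The 3-nitrophenyl member's barrier moves by -1.0 kcal/mol from electronic energy to the zero-point-corrected energy, the phenoxy member's by -1.2 kcal/mol; the gap between the two, counted as the phenoxy member's barrier less the 3-nitrophenyl member's, changes from +6.2 kcal/mol to +6.0 kcal/mol, by 0.2 kcal/mol.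

Over 245 counted pairs, made of 186 reactions of this class, a barrier's move has a median size of 1.0 kcal/mol, a gap's move one of 0.1 kcal/mol, and eight of ten gaps move by no more than 0.2 kcal/mol; where the gap is called in electronic energy, in 158 pairs, the order holds in the zero-point-corrected energy in 152, turns in none and is too close to call in 6; this pair is among those counted.

If a further pair of this class is in question, take the gap in electronic energy as the estimate of the gap in the zero-point-corrected energy, usually to within 0.2 kcal/mol; a single barrier is another matter: its median move, 1.0 kcal/mol, is at least twice the gap's, 0.1 kcal/mol; these numbers leave aside how near the harmonic treatment comes to the truth.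

Here the gap moves by 0.2 kcal/mol and so lies within the 0.2 kcal/mol that eight of ten keep; and the order stands: the lower barrier is the 3-nitrophenyl member's in electronic energy and in the zero-point-corrected energy.

How often such an estimate holds was counted on some computed cases of the class; for further cases it may hold less often.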